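In the step `CC(=O)[N-:3]/[N+:5](C)=[N:7]/C.CO/[CH:8]=[CH:1]/C>>CO[C@@H:8]1[N:3](C(C)=O)[N:5](C)[N:7](C)[C@H:1]1C`, which bonds have to change, and how high is the barrier of that step?

Two bonds have to be made, N7-C1 and N3-C8, and no bond breaks outright. N7-N5 drops to a single bond and C1-C8 drops to a single bond, so each reactant gives up its one reacting double bond. N5-N3 is drawn single on both sides of the arrow.

The nitrogen partner is a chain of three nitrogens, neutral overall but drawn with two formal charges: N3 carries the negative one and N5 the positive one. N3 bears the acetyl group, N5 in the middle bears a methyl group, and N7 at the other end bears a methyl group and is joined to N5 by the double bond. The other partner is an alkene with one hydrogen on each carbon: C8 bears the methoxy group, C1 bears a methyl group, and these two groups stand trans as drawn.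

The two ends of the nitrogen chain take up the new partners. N3, the end with the acetyl group, is joined to C8, the carbon with the methoxy group. N7, the end with the methyl group, is joined to C1, the carbon with the methyl group. N5 takes on no new partner and keeps its methyl group.

The product is a five-membered ring of three adjacent nitrogens and two adjacent carbons, running N3, N5, N7, C1, C8 and back to N3. Every ring bond is drawn single, the two formal charges are gone, and each ring atom keeps the group it brought. C1 and C8 are now stereocentres, each drawn with a defined configuration. At the transition state the reacting atoms form a ring of five atoms, and the shape is exo. Endo and exo go by the alkene's methyl group here, and not by its ether group.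

Each number in a solvent rests on single points at the gas-phase geometries, in electronic energy at B3LYP-D3(BJ)/def2-SVP, and is set against the gas phase; the barrier is counted from the complex of the two partners; up to 0.5 kcal/mol counts as about the same.

For this step the calculation gives a barrier of 9.7 kcal/mol in the gas phase.

In the conductor-like model acetonitrile raises the barrier by 1.5 kcal/mol and toluene raises it by 0.8 kcal/mol.

In SMD acetonitrile raises the barrier by 1.8 kcal/mol and toluene raises it by 0.7 kcal/mol.

This saddle point joins N7 to C1 and N3 to C8.

Which of the two continuum models is used, the conductor-like one or SMD, moves the barrier by no more than 0.5 kcal/mol for either solvent.

N3-C8 links the atom with the acetyl group to the atom with the methoxy group.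

Charges are IAO charges.

The labelled atoms are N3, N5 and N7 of the nitrogen chain and C1 and C8 of the alkene, and at them N7-C1 and N3-C8 form, and N7-N5 and C1-C8 each drop to a single bond.

The labelled atoms bear 0.25 e less charge, whatever its sign, at the transition state than at the reactant end of the path.

In every 100 steps computed alike whose labelled atoms bear over 0.10 e less charge, signs aside, at the transition state, acetonitrile in the conductor-like model lowers the barrier in 31, raises it in 34 and leaves it about the same in 35: this step belongs to the 34 with the higher barrier; in SMD acetonitrile raises this step's barrier.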